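A: Take the reactant as drawn, `O=[CH:2][O:6][C:5](=O)[CH3:9]`. O6 bridges two carbonyl carbons. C2 is the formyl carbon and carries a hydrogen beside its carbonyl oxygen. C5 is the acetyl carbon and carries the methyl carbon C9 beside its carbonyl oxygen.

B: So each carbon next to O6 bears one group that is not an oxygen. What can become of those two groups?

A: Each can change carbons. Channel 2 is drawn as `O=[CH:2][O:6][C:5](=O)[CH3:9]>>O=[CH:2][CH3:9].O=[C:5]=[O:6]`. In channel 2, C9-C2 forms, C9-C5 breaks, C2-O6 breaks, and C5-O6 rises to a double bond. In the reactant C9 stands on C5; in the product it stands on C2.

B: And the other group?

A: Channel 1 is drawn as `C[C:5](=O)[O:6][CH:2]=O>>C[CH:5]=O.O=[C:2]=[O:6]`. The group in question there is the hydrogen H2. In channel 1, C5-H2 forms, C2-H2 breaks, C5-O6 breaks, and C2-O6 rises to a double bond.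

B: Then both channels give the same pair, `CC=O` and `O=C=O`, with the atoms dealt out differently. In the product of channel 2 the aldehyde carbon is C2, and in the product of channel 1 it is C5.

A: Yes. The reacting atoms form a ring of four atoms at each transition state: C9, C5, O6 and C2 in channel 2, and H2, C2, O6 and C5 in channel 1.

B: What did the blind forecast make of these structures?

A: The forecaster reasoned that a hydrogen would suit a tight ring of four atoms. It reasoned that the single spherical valence orbital of hydrogen could overlap with both carbons at once. The forecaster thought that a methyl group would bond to the two carbons with poor overlap. It argued that a directional hybrid orbital would be to blame for that. The forecaster expected that channel 1 would have the lower barrier, and it guessed a figure for the gap.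

B: And the barriers?

A: Barriers are counted from the reactant as the data set optimised it on its own; unless something else is named they are given in electronic energy, in the gas phase, at B3LYP-D3/TZVP. The energies are the RGD1 data set's own, at B3LYP-D3/TZVP; the set assigned each saddle point to its reaction with a trained classifier and reports no path followed from any of them at a DFT level; bond orders and charges are ours, at B3LYP-D3(BJ)/def2-SVP on the data set's geometries. The blind forecast that channel 1 would have the lower barrier holds: the barrier in electronic energy at B3LYP-D3/TZVP in the gas phase (above the reactant as the data set optimised it on its own) on channel 2, 67.9 kcal/mol, is higher than that on channel 1, 46.9 kcal/mol.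

B: How large is the gap?

A: The blind forecast of 25.0 kcal/mol for the gap by which channel 1 would lie below the other, both barriers taken in electronic energy at B3LYP-D3/TZVP in the gas phase (above the reactant as the data set optimised it on its own), came out 4.0 kcal/mol too large.

B: Set the two barriers side by side for me once more.

A: The barrier in electronic energy at B3LYP-D3/TZVP in the gas phase (above the reactant as the data set optimised it on its own) of channel 2 lies 21.0 kcal/mol above that of channel 1. No winner is named among these channels: the data set holds further channels from this reactant that are not told here.

B: What about the energy between the two sides of the reaction?

A: The reaction energy in electronic energy at B3LYP-D3/TZVP in the gas phase (between the molecules of the two sides, each as the data set optimised it on its own) on channel 1, -9.4 kcal/mol, and that on channel 2, -9.4 kcal/mol, are about the same.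

B: Now the saddle points. What does channel 2 show?

A: The optimised structure has lengths of 2.01 Å for C9-C2 and 1.96 Å for C9-C5 and 1.81 Å for C2-O6 at the transition state of channel 2. Bond orders are Wiberg bond orders in the IAO basis, at B3LYP-D3(BJ)/def2-SVP on the data set's geometries.

B: How do the two bonds at C2 stand against each other?

A: At the transition state of channel 2, C2-O6 is further along than C9-C2.

B: And channel 1?

A: Its saddle point shows lengths of 1.55 Å for C5-H2 and 1.29 Å for C2-H2 and 1.99 Å for C5-O6 at the transition state of channel 1. The bond to look at there is the one between C5 and O6. At the transition state of channel 1, C5-O6 is further along than C5-H2, and C5-O6 is further along than C2-H2 at the transition state of channel 1.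

B: Those lengths belong to different atoms. What can be set beside each other across the two channels?

A: The mean change in bond order can: the mean share of their change in bond order that the three forming and breaking bonds have made at the transition state of channel 2, 53%, is larger than that at the transition state of channel 1, 47%.

B: And the synchronicity?

A: The synchronicity at the transition state of channel 2, 0.87, is larger than that at the transition state of channel 1, 0.76.

B: Where do the two saddle points stand between reactant and product?

A: The transition state is central in both channels.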